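The forecaster pictured the cyano group shifting from carbon to the ether oxygen, so that the enol ether would split into two fragments. That was its first thought on seeing `C=[C:5]([O:8]C)[CH2:7][C:3]#N` beside `C=[C:5]=[CH2:7]` and `C[O:8][C:3]#N`.

Which bonds change? As drawn, C7-C3 breaks and C5-O8 breaks, while O8-C3 forms. The atoms C5, C7, C3 and O8 make up a ring of four atoms at the saddle point.

How high did the barrier look from the structures alone? The forecaster reasoned that a four-centre shift of this kind would be geometrically and electronically awkward. It thought that the cyano carbon could take up the oxygen lone pair while keeping hold of C7, and that this would ease the shift somewhat. Even so, the forecaster expected a barrier above those of ordinary pericyclic steps. The forecaster argued that a strong carbon-oxygen bond would have to be given up, and that the allene and the cyanate should both be costly products.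

Where was the transition state expected to lie? The forecaster concluded that it should be late. Both breaking bonds were expected to be long. The forecaster reasoned that C7-C3 would be stretched further than C5-O8, since the carbon-carbon bond should have to break more completely to let charge flow into the allene fragment.

What does the geometry of the saddle point look like? The calculation gives lengths of 1.49 Å for O8-C3 and 1.65 Å for C7-C3 and 1.94 Å for C5-O8 at the transition state.

How far has each bond changed there? A word on terms comes before the answer: by bond order is meant the Wiberg bond order in the IAO basis, by charge the IAO charge, at B3LYP-D3(BJ)/def2-SVP on the data set's geometries. On the new bond and the ether bond: O8-C3 stands at 65% of its change in bond order at the transition state, and C5-O8 stands at 63% of its change in bond order. On the carbon-carbon bond: C7-C3 stands at 30% of its change in bond order. Set side by side, the bond order of C7-C3 at the transition state, 0.73, is larger than that of C5-O8, 0.39. For the three bonds as a group, on average the three forming and breaking bonds stand at 53% of their change in bond order at the transition state. The calculation also gives C7-C5 with a bond order of 1.22.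

Where does the charge sit in the four-membered ring? The calculation gives C7 with a charge of -0.33 e and O8 with a charge of -0.32 e, beside C3 with a charge of 0.23 e.

What are the energies? The convention is this: the level is B3LYP-D3/TZVP in the gas phase and the energies are given in electronic energy, unless something else is named; a barrier is counted from the reactant as the data set optimised it on its own. The saddle point and the energies, at B3LYP-D3/TZVP, come from the RGD1 data set, which assigned the saddle point to this reaction with a trained classifier and reports no path followed from it at a DFT level; ours, on the data set's geometries, are the bond orders and charges, at B3LYP-D3(BJ)/def2-SVP. The calculation gives a barrier in electronic energy at B3LYP-D3/TZVP in the gas phase (above the reactant as the data set optimised it on its own) that comes to 89.4 kcal/mol. Between the two sides it gives a 44.9 kcal/mol reaction energy in electronic energy at B3LYP-D3/TZVP in the gas phase (between the molecules of the two sides, each as the data set optimised it on its own). For the way back it gives a reverse barrier in electronic energy at B3LYP-D3/TZVP in the gas phase (above the separate products, each as the data set optimised it on its own) that comes to 44.5 kcal/mol.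

What became of the forecast, item by item? On the barrier: the blind forecast of 50.0 kcal/mol for the barrier in electronic energy at B3LYP-D3/TZVP in the gas phase (above the reactant as the data set optimised it on its own) lies 39.4 kcal/mol under the calculated value. On the place of the transition state: the blind forecast that the transition state would be late does not hold: this is a central transition state. On the carbon-carbon bond: the blind forecast of 2.05 Å for C7-C3 at the transition state is 0.40 Å longer than the calculated value. On the carbon-oxygen bond: the forecast of 1.85 Å for C5-O8 is 0.09 Å shorter than the calculated value and counts as a hit.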